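What barriers do the four ways of adding `COc1ccco1` to `O=CCc1cccc(Cl)c1` show, and what goes with them?

The labelled furan is `CO[c:7]1o[cH:3][cH:8][cH:2]1`. Its methoxy group sits on C7, which is bonded to the ring oxygen and to C2. C3, the other carbon next to the ring oxygen, bears hydrogen, and C8 lies between C3 and C2. The labelled aldehyde is `Clc1cccc(C[CH:5]=[O:4])c1`. Its carbonyl carbon C5 bears a hydrogen and a methylene group, and that methylene group carries the chlorophenyl ring. O4 is the carbonyl oxygen.

Two pairings of the ends are possible. The ortho paths join C7 to C5 and C3 to O4, drawn here for one of them: `CO[c:7]1o[cH:3][cH:8][cH:2]1.Clc1cccc(C[CH:5]=[O:4])c1>>CO[C@:7]12O[C@H:3]([CH:8]=[CH:2]1)[O:4][C@H:5]2Cc1cccc(Cl)c1`. The meta paths join C3 to C5 and C7 to O4: `CO[c:7]1o[cH:3][cH:8][cH:2]1.Clc1cccc(C[CH:5]=[O:4])c1>>CO[C@:7]12O[C@H:3]([CH:8]=[CH:2]1)[C@H:5](Cc1cccc(Cl)c1)[O:4]2`. Each pairing goes by two names, exo and endo, with the same bonds forming: the exo ortho path gives `CO[C@:7]12[CH:2]=[CH:8][C@H:3]([O:4][C@H:5]1Cc1cccc(Cl)c1)O2`, the endo ortho path `CO[C@:7]12[CH:2]=[CH:8][C@H:3]([O:4][C@@H:5]1Cc1cccc(Cl)c1)O2`, the exo meta path `CO[C@:7]12[CH:2]=[CH:8][C@H:3](O1)[C@H:5](Cc1cccc(Cl)c1)[O:4]2` and the endo meta path `CO[C@@:7]12[CH:2]=[CH:8][C@@H:3](O1)[C@H:5](Cc1cccc(Cl)c1)[O:4]2`. Two bonds form on every path, and the reacting atoms form a ring of six atoms at the transition state. In every product C5-O4 drops to a single bond and C2-C8 rises to a double bond.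

From the structures the forecaster reasoned that the methoxy group would make C3 the most nucleophilic end of the diene. It reasoned that C5 would be the electrophilic end of the carbonyl group and O4 its nucleophilic end. The forecaster argued that joining C3 to C5 and O4 to C7 would be the electronically matched pairing, and that the ortho pairing would be a mismatch of polarity. The forecaster expected that both meta paths would lie below both ortho paths. It thought that the chlorophenyl ring of an endo approach would gain attractive contact with the furan. The forecaster expected that the endo path would lie slightly below the exo path in each pair.

Unless something else is named, an energy here is an electronic energy at ωB97M-V/def2-TZVP on geometries from B3LYP-D3(BJ)/def2-SVP in the gas phase and a barrier is counted from the separated molecules. The blind forecast that the barriers would rise in the order the endo meta path, the exo meta path, the endo ortho path and the exo ortho path holds as far as the calculation tells them apart: in rising order of the barrier in electronic energy above the separated molecules at ωB97M-V/def2-TZVP//B3LYP-D3(BJ)/def2-SVP in the gas phase: the endo meta path, 13.0 kcal/mol, and the exo meta path, 13.2 kcal/mol, about the same; the exo ortho path, 23.2 kcal/mol, and the endo ortho path, 23.5 kcal/mol, about the same.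

Now the four transition states in turn. Bond orders are Wiberg bond orders in the IAO basis, at B3LYP-D3(BJ)/def2-SVP.

Take the ortho pairing: the saddle point shows lengths of 1.88 Å for C7-C5 and 2.05 Å for C3-O4 at the transition state of the exo ortho path. Here C7-C5 has made 61% of its change in bond order, and C3-O4 has made 37% of its change in bond order. C7-C5 is further along than C3-O4 at the transition state of the exo ortho path. Beside that stands a barrier on the exo ortho path of 19.6 kcal/mol in electronic energy above the separated molecules at B3LYP-D3(BJ)/def2-SVP in the gas phase.

Turning to the meta pairing, the saddle point shows lengths of 1.78 Å for C3-C5 and 2.19 Å for C7-O4 at the transition state of the endo meta path. Here C3-C5 has made 70% of its change in bond order, and C7-O4 has made 26% of its change in bond order. C3-C5 is further along than C7-O4 at the transition state of the endo meta path. Next to these geometries comes a barrier on the endo meta path of 9.3 kcal/mol in electronic energy above the separated molecules at B3LYP-D3(BJ)/def2-SVP in the gas phase.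

The partner of that path shows lengths of 1.79 Å for C3-C5 and 2.19 Å for C7-O4 at the transition state of the exo meta path. There C3-C5 has made 69% of its change in bond order, and C7-O4 has made 26% of its change in bond order. C3-C5 is further along than C7-O4 at the transition state of the exo meta path. With it goes a barrier on the exo meta path of 9.5 kcal/mol in electronic energy above the separated molecules at B3LYP-D3(BJ)/def2-SVP in the gas phase.

Back on the ortho pairing, the remaining saddle point shows lengths of 1.94 Å for C7-C5 and 1.98 Å for C3-O4 at the transition state of the endo ortho path. In this structure C7-C5 has made 58% of its change in bond order, and C3-O4 has made 42% of its change in bond order. The calculation adds a barrier on the endo ortho path of 20.6 kcal/mol in electronic energy above the separated molecules at B3LYP-D3(BJ)/def2-SVP in the gas phase.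

Now the barriers side by side. The barrier in electronic energy above the separated molecules at ωB97M-V/def2-TZVP//B3LYP-D3(BJ)/def2-SVP in the gas phase of the endo meta path and that of the exo meta path lie 0.2 kcal/mol apart, which counts as about the same. The endo meta path and the exo meta path lie too close to name a winner. Across the two pairings, the barrier in electronic energy above the separated molecules at ωB97M-V/def2-TZVP//B3LYP-D3(BJ)/def2-SVP in the gas phase of the exo ortho path lies 10.2 kcal/mol above that of the endo meta path. For the two endo paths, the barrier in electronic energy above the separated molecules at ωB97M-V/def2-TZVP//B3LYP-D3(BJ)/def2-SVP in the gas phase of the endo meta path lies 10.5 kcal/mol below that of the endo ortho path. The series as a whole spans a range of 10.5 kcal/mol between the lowest and the highest value of the barrier in electronic energy above the separated molecules at ωB97M-V/def2-TZVP//B3LYP-D3(BJ)/def2-SVP in the gas phase in the series. As for the position on the path, the transition state is central in all four paths.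

Now the reaction energies. In rising order of the reaction energy in electronic energy between the separate, relaxed molecules of the two sides at ωB97M-V/def2-TZVP//B3LYP-D3(BJ)/def2-SVP in the gas phase: the exo meta path, -7.6 kcal/mol; the endo meta path, -6.0 kcal/mol; the exo ortho path, -3.4 kcal/mol; the endo ortho path, -2.3 kcal/mol. Does the reaction energy go along with the barrier here?

Among the four paths, in every pair that differs in both, the lower barrier in electronic energy above the separated molecules at ωB97M-V/def2-TZVP//B3LYP-D3(BJ)/def2-SVP in the gas phase goes with the lower reaction energy between the separate, relaxed molecules of the two sides.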